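Notes to self. Start at the reactant end, with every bond still as drawn: `C[C@:3]1(CC#N)[CH:8]=[CH:5][O:6]1>>C/[C:3](CC#N)=[CH:8]\[CH:5]=[O:6]`. Left side first. The ring has four atoms: C3, C8, C5 and O6. C3 is the saturated ring carbon and carries two groups outside the ring, a methyl group and a cyanomethyl group, and it is a stereocentre as drawn. O6 is joined to both C3 and C5. C5 and C8 share the ring double bond, and each of them bears one hydrogen. The methyl and cyano groups look the same on both sides, so neither is among the drawn changes.

The step drawn here, read from left to right, is a four-electron ring opening of a 2H-oxete.

Now the right side, atom by atom. The ring is gone, and a chain runs from C3 through C8 and C5 to O6. Comparing the two drawings gives four changes. O6-C3 breaks. C8-C3 rises to a double bond. O6-C5 rises to a double bond. C5-C8 drops to a single bond. So one bond is lost outright, none is newly made, and the other three change order. C3 is a stereocentre on the left and no longer one on the right.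

Conventions for what comes next: what follows is electronic energy at B3LYP-D3(BJ)/def2-SVP in the gas phase wherever nothing else is named, with each barrier counted from the minimum at the reactant end of the path. Bond orders are Wiberg bond orders in the IAO basis and charges are IAO charges.

The bond to keep an eye on is O6-C3, the one of the four that breaks. At 7% of the stretch of the path in which the bonds change the electronic energy at B3LYP-D3(BJ)/def2-SVP in the gas phase is 13.5 kcal/mol above the minimum at the reactant end of the path, with O6-C3 at 1.66 Å (bond order 0.82).

How many stages does the path have? The path has a single stage.

How high is the climb from the ring? The calculation gives a barrier of 27.5 kcal/mol in electronic energy above the minimum at the reactant end of the path at B3LYP-D3(BJ)/def2-SVP in the gas phase, with a barrier of 31.0 kcal/mol in electronic energy above the minimum at the reactant end of the path at ωB97M-V/def2-TZVP//B3LYP-D3(BJ)/def2-SVP in the gas phase beside it.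

Where on the path does the transition state lie? The transition state comes at 60% of the stretch of the path in which the bonds change.

And how far have the bond changes come there? Judged by how far the bond changes have come, the transition state is central.

Where along the stretch does O6-C3 reach the midpoint of its change? O6-C3 reaches half of its change at 58% of the stretch of the path in which the bonds change.

Now O6-C3 at the saddle point itself: at 60% of the stretch of the path in which the bonds change the electronic energy at B3LYP-D3(BJ)/def2-SVP in the gas phase is 27.5 kcal/mol above the minimum at the reactant end of the path, with O6-C3 at 2.04 Å (bond order 0.45). At 60% of that stretch the path is not yet at its end: the energy there lies 53.2 kcal/mol above the minimum at the product end of the path. For the step as drawn, the calculation finds a reaction energy of -25.7 kcal/mol in electronic energy between the minima at the two ends of the path at B3LYP-D3(BJ)/def2-SVP in the gas phase.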